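`C[N:9]=[N+:3]=[N-:4].O=S(=O)(c1ccc(Cl)cc1)[C:5]#[N:6]`

On the left of the step, a methyl group sits on N9, and the azide chain runs from N9 through N3 to N4, a terminal nitrogen with no substituent. The formal charges stand on N3, positive, and N4, negative. In the other molecule, C5 is bonded to the sulfur of a sulfonyl group, and that sulfur also bears a chlorophenyl ring with the chlorine para to it. N6 is triply bonded to C5 and carries no substituent. The step as drawn is `C[N:9]=[N+:3]=[N-:4].O=S(=O)(c1ccc(Cl)cc1)[C:5]#[N:6]>>C[n:9]1[n:3][n:4][n:6][c:5]1S(=O)(=O)c1ccc(Cl)cc1`. Two bonds form, N9-C5 and N4-N6. They join the two ends of the azide chain to the two atoms of the cyano group, so a five-membered ring of four nitrogens and one carbon closes, with the methyl group and the sulfonyl group on neighbouring ring atoms. C5-N6 and N3-N4 both stand inside this ring on the right. The step drawn here, read from left to right, is a 1,3-dipolar cycloaddition of an organic azide to a cyano group.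

The drawing leaves three questions open. How high does the saddle point lie above the separated molecules? How much energy lies between the two sides? How far do these two numbers differ from one level of theory to the next? The saddle point and the minima on both sides were optimised at B3LYP-D3(BJ)/def2-SVP, and every other level named below is a single-point energy on those geometries. Here the level is B3LYP-D3(BJ)/def2-SVP in the gas phase, energies are told in electronic energy and a barrier is measured from the separated molecules, save where something else is named. Reaching the saddle point takes a barrier of 7.5 kcal/mol at B3LYP-D3(BJ)/def2-SVP in the gas phase, in electronic energy, above the separated molecules. The closed ring comes with a reaction energy of -42.6 kcal/mol at B3LYP-D3(BJ)/def2-SVP in the gas phase, in electronic energy, between the separate, relaxed molecules of the two sides.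

Single points on those geometries yield a barrier of 6.9 kcal/mol at PBE0-D3(BJ)/def2-SVP//B3LYP-D3(BJ)/def2-SVP in the gas phase, in electronic energy, above the separated molecules. For the closed ring the calculation has a reaction energy of -51.8 kcal/mol at PBE0-D3(BJ)/def2-SVP//B3LYP-D3(BJ)/def2-SVP in the gas phase, in electronic energy, between the separate, relaxed molecules of the two sides. Set against B3LYP-D3(BJ)/def2-SVP, PBE0-D3(BJ)/def2-SVP//B3LYP-D3(BJ)/def2-SVP moves the barrier, counted from the separated molecules, by 0.6 kcal/mol: the two values count as about the same; both barriers are in electronic energy in the gas phase.

The saddle point then carries a barrier of 11.1 kcal/mol at ωB97X-D/def2-SVP//B3LYP-D3(BJ)/def2-SVP in the gas phase, in electronic energy, above the separated molecules. The closed ring stands at a reaction energy of -48.5 kcal/mol at ωB97X-D/def2-SVP//B3LYP-D3(BJ)/def2-SVP in the gas phase, in electronic energy, between the separate, relaxed molecules of the two sides. Set against B3LYP-D3(BJ)/def2-SVP, ωB97X-D/def2-SVP//B3LYP-D3(BJ)/def2-SVP raises the barrier, counted from the separated molecules, by 3.6 kcal/mol; both barriers are in electronic energy in the gas phase.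

On the same structures the saddle point comes out with a barrier of 15.3 kcal/mol at ωB97M-V/def2-TZVP//B3LYP-D3(BJ)/def2-SVP in the gas phase, in electronic energy, above the separated molecules. The closed ring here has a reaction energy of -42.4 kcal/mol at ωB97M-V/def2-TZVP//B3LYP-D3(BJ)/def2-SVP in the gas phase, in electronic energy, between the separate, relaxed molecules of the two sides. Set against B3LYP-D3(BJ)/def2-SVP, ωB97M-V/def2-TZVP//B3LYP-D3(BJ)/def2-SVP raises the barrier, counted from the separated molecules, by 7.8 kcal/mol; both barriers are in electronic energy in the gas phase.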